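`C[CH:7]([C:5](=O)O)/[CH:1]=[N:4]/O`

The ring of atoms in which the bonds change holds four atoms at the saddle point: C1, N4, C5 and C7. Here is the reaction as drawn: `C[CH:7]([C:5](=O)O)/[CH:1]=[N:4]/O>>C/[CH:7]=[CH:1]\[N:4](O)[C:5](=O)O`. The steps classed with this one are steps that start from one molecule, taken from a public data set and computed anew; they share one pattern of bonds with it: a carbon-nitrogen bond forms, a carbon-carbon bond breaks, a carbon-carbon single bond becomes a double bond and a carbon-nitrogen double bond becomes a single bond. Of a structure only the changing bonds, and which of them have an atom in common, decide on membership; 10 non-hydrogen atoms is the largest member's size.

What do you start from? One open-chain molecule, an oxime. C1 carries one hydrogen and is double-bonded to N4, and N4 carries a hydroxyl group, drawn trans to C7 across that double bond. C7 is the neighbouring carbon: it bears a hydrogen, a methyl group and C5, and C5 is the carbon of a carboxylic acid group. Which bonds change, then? You have four to follow. C7-C5 breaks and C5-N4 forms: the carbon of the acid group passes from C7 to N4. C7-C1 rises to a double bond, and C1-N4 drops to a single bond. And what is new in the product? N4 now bears three groups: its hydroxyl group, the acid group through C5, and C1. C1 and C7 are joined by the new double bond, each with one hydrogen, and the methyl group on C7 is drawn cis to N4 across it.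

The two barriers are taken from the minimum at the reactant end of the path; one level serves throughout, B3LYP-D3(BJ)/def2-SVP in the gas phase, for geometries and harmonic frequencies too; in this class one molecule passes through the saddle point. Vibrations keep half a quantum each even at absolute zero: the zero-point energy; its change on the way to the saddle point goes into the barrier. -2.4 kcal/mol: that is the correction of this step, whose barrier is 67.5 kcal/mol in electronic energy and 65.1 kcal/mol with zero-point energy. In the 281 steps counted for this class the median correction is -2.1 kcal/mol, four in five from -3.2 kcal/mol to -1.4 kcal/mol; this step's correction lies inside that range. For a further step of the class: its electronic barrier less 2.1 kcal/mol, margin 1.1 kcal/mol: enough in at least four of five counted steps. The rule's answer for this step is 65.4 kcal/mol, the calculated barrier 65.1 kcal/mol; they part by 0.3 kcal/mol: inside the margin.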